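Notes for later: start with the groups on and next to the reacting atoms, as drawn: `O=c1o[cH:4][cH:7][cH:9][cH:6]1.CN(C)C(=O)[C:5]#[CH:2]>>CN(C)C(=O)[C:5]1=[CH:2][C@H:6]2C(=O)O[C@@H:4]1[CH:7]=[CH:9]2`. The step drawn here, read from left to right, is a Diels-Alder reaction of a 2-pyrone with an alkyne.

The pyrone is a six-membered ring. Going round it: the carbonyl carbon, the ring oxygen, then C4, C7, C9 and C6, and back to the carbonyl carbon. C4 is bonded to the ring oxygen and C6 to the carbonyl carbon, so the two ring carbons that react flank the ester unit, one on each side. Each of them bears one hydrogen. C7 and C9 lie between them on the other side of the ring, and each of these also bears one hydrogen and no substituent.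

The alkyne is terminal. C2 is the open end and bears one hydrogen. C5 is the inner carbon and bears the dimethylamide group, attached through the amide carbonyl carbon.

The labels pair the ends: C6 with C2, and C4 with C5. The hydrogen-bearing alkyne end meets the ring carbon next to the carbonyl carbon, and the amide-bearing alkyne carbon meets the ring carbon next to the ring oxygen. Two bonds form: C6-C2 and C4-C5. Within the pyrone, C7-C4 drops to a single bond, C6-C9 drops to a single bond, and C9-C7 rises to a double bond. In the alkyne, C2-C5 drops from a triple bond to a double bond.

New in the product is a six-membered carbon ring of C4, C5, C2, C6, C9 and C7, with double bonds at C2-C5 and C9-C7. The ester unit now forms a two-atom bridge between C4 and C6, and these two carbons are the bridgeheads, each with one hydrogen.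

Both barriers count from the separated molecules, at B3LYP-D3(BJ)/def2-SVP, with geometries and harmonic frequencies of that level, as ideal gases at 298.15 K and 1 atm each; in this class two molecules meet at the saddle point. Added here are the changes in zero-point energy and thermal enthalpy and the entropy term, which is minus the temperature times the change in entropy. 14.8 kcal/mol in electronic energy, 28.3 kcal/mol in free energy: a correction of +13.5 kcal/mol. By itself the entropy term is +13.2 kcal/mol: two molecules that moved freely are one unit at the saddle point, and that motion is now vibration. 157 reactions counted for the class: a median correction of +13.5 kcal/mol, four in five between +12.4 kcal/mol and +14.8 kcal/mol; here it lies inside that range. Among these reactions a correction of +13.5 kcal/mol brought the electronic barrier to the one in free energy, within a margin of 1.3 kcal/mol, in at least four cases in five. For this reaction the sum is 28.3 kcal/mol, the computed barrier 28.3 kcal/mol: a gap of 0.0 kcal/mol, inside the margin.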